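Which atoms make up the ring in which the bonds change? At the saddle point the reacting atoms form a ring of five, and the drawn reaction names them: `COC(=O)C[N+:6](=[CH2:2])[O-:5].Clc1cccc([C:8]#[N:1])c1>>COC(=O)C[N:6]1[CH2:2][N:1]=[C:8](c2cccc(Cl)c2)[O:5]1`.

As drawn, from left to right, this step is a 1,3-dipolar cycloaddition of a nitrone to a cyano group.

What does each molecule bring to that ring? The nitrone `[CH2:2]=[N+:6]([O-:5])CC(=O)OC` brings three atoms in a row: C2, a methylene end joined by a double bond to N6; N6, which bears the formal positive charge and a side chain of one methylene and a methyl ester group; and O5, which bears the formal negative charge. The partner `[N:1]#[C:8]c1cccc(Cl)c1` brings two atoms: C8 and N1 of its cyano group, joined by a triple bond, with C8 attached to a benzene ring that carries chlorine at the meta position.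

Which bonds change? Two bonds form: C2-N1 forms between the methylene end and the cyano nitrogen, and O5-C8 forms between the oxygen and the cyano carbon. C2-N6 drops to a single bond, and N1-C8 drops to a double bond.

What is new in the product `COC(=O)C[N:6]1[CH2:2][N:1]=[C:8](c2cccc(Cl)c2)[O:5]1`? The two new bonds close a ring that holds both molecules. C2 is now a methylene between two nitrogens, C8 bears the chlorophenyl group and O5 beside its double bond to N1, and N6 and O5 carry no formal charge.

One level throughout, B3LYP-D3(BJ)/def2-SVP, gas phase, geometries and harmonic frequencies included; in this class two molecules meet at the saddle point; each barrier is taken from the separated molecules.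

To the electronic barrier is added the change in zero-point energy, the energy that a molecule's vibrations keep even at absolute zero.

In electronic energy the barrier is 4.7 kcal/mol, with zero-point energy 6.4 kcal/mol: this step's correction comes to +1.7 kcal/mol.

Four in five of 57 counted steps of the class show a correction from +1.0 kcal/mol to +1.7 kcal/mol, median +1.5 kcal/mol; this step's correction lies at the upper end of that range.

An estimate for a further step of the class: its electronic barrier and 1.5 kcal/mol on top, give or take 0.5 kcal/mol; at least four counted steps in five bear that out.

4.7 kcal/mol plus 1.5 kcal/mol makes 6.2 kcal/mol; computed: 6.4 kcal/mol; the gap, 0.2 kcal/mol, lies inside the margin.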